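Look at the groups on and next to the reacting atoms in `C[S@@:8](=O)[O:7][CH2:3][C:6](C1CC1)=[CH2:4]>>C[S@:8](=O)([CH2:4][C:6](C1CC1)=[CH2:3])=[O:7]`. As drawn, from left to right, this step is a [2,3] rearrangement of an allyl sulfinate to an allyl sulfone. What do you see on the left? You see the allyl sulfinate. S8 carries a methyl group and one doubly bound oxygen, and its third bond runs to O7. O7 is joined to C3, a methylene carbon, and C3 is bound to C6. C6 bears a cyclopropyl group and is double-bonded to C4, the methylene end of the alkene. And on the right? There you have the allyl sulfone. S8 carries the methyl group, two doubly bound oxygens and C4, and C4 is now the methylene carbon between sulfur and the alkene. C6 bears the cyclopropyl group, and C3 is the methylene end of the alkene. Which bonds are new, and which are gone? C4-S8 forms, and C3-O7 breaks. C6-C3 rises to a double bond, C4-C6 drops to a single bond, and O7-S8 rises to a double bond. At the transition state, the reacting atoms form a ring of five atoms. The comparison is of electronic energies in the gas phase; each reaction energy is taken between the reactant and the product, each at its lowest located minimum; both levels are run on one set of geometries, from B3LYP-D3(BJ)/def2-SVP. From B3LYP-D3(BJ)/def2-SVP to B3LYP-D3(BJ)/def2-TZVP this step's reaction energy goes from 2.5 kcal/mol to -12.6 kcal/mol: a shift of -15.1 kcal/mol; the two levels give the reaction energy opposite signs. In this class, with 97 steps counted, the median shift is -14.5 kcal/mol, with eight of ten between -15.4 kcal/mol and -13.2 kcal/mol; among those counted, this step lies inside that span. With a further step of this class in hand, take 14.5 kcal/mol off the value at B3LYP-D3(BJ)/def2-SVP, and the result estimates its reaction energy at B3LYP-D3(BJ)/def2-TZVP; the margin is 1.3 kcal/mol, that span's farthest reach from its median; it is the shift's spread that the margin measures: how near either level comes to the true value is another matter. This step by the rule: 2.5 kcal/mol less 14.5 kcal/mol comes to -12.0 kcal/mol; the value computed at B3LYP-D3(BJ)/def2-TZVP is -12.6 kcal/mol; the difference, 0.6 kcal/mol, is inside the margin.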